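Two small molecules meet in `[H]/[N:6]=[CH:1]\C.C[C:2](N)=[O:9]>>C[C@@:2]1(N)[O:9][C@@H:1](C)[NH:6]1`. In the imine `[H]/[N:6]=[CH:1]\C`, C1 carries a methyl group and a hydrogen and is doubly bonded to N6, which bears one hydrogen. In the amide `C[C:2](N)=[O:9]`, C2 carries a methyl group and an amino group and is doubly bonded to O9.

Which bonds must change to reach `C[C@@:2]1(N)[O:9][C@@H:1](C)[NH:6]1`? C2-N6 forms and O9-C1 forms. C2-O9 drops to a single bond, and C1-N6 drops to a single bond. The product holds a ring made of C2, O9, C1 and N6, with the methyl and amino groups still on C2 and the other methyl group still on C1.

What does the arrangement look like at the top of the path? At the saddle point the reacting atoms form a ring of four atoms. The saddle point and the minima on both sides of it were optimised at B3LYP-D3(BJ)/def2-SVP in the gas phase, and every other level enters as a single point on those geometries.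

How high is the climb? A convention comes before any energy: energies are given in electronic energy at B3LYP-D3(BJ)/def2-SVP in the gas phase, unless something else is named, and a barrier is counted from the separated molecules. For the geometry's own level the calculation gives a barrier of 46.4 kcal/mol in electronic energy above the separated molecules at B3LYP-D3(BJ)/def2-SVP in the gas phase.

What do the other levels give for the same climb? With the same functional and basis set, the calculation gives a barrier of 51.2 kcal/mol in electronic energy above the separated molecules at B3LYP/def2-SVP//B3LYP-D3(BJ)/def2-SVP in the gas phase. The next functional, with another basis set, yields a barrier of 48.0 kcal/mol in electronic energy above the separated molecules at M06-2X/def2-TZVP//B3LYP-D3(BJ)/def2-SVP in the gas phase. The third single point yields a barrier of 47.1 kcal/mol in electronic energy above the separated molecules at ωB97M-V/def2-TZVP//B3LYP-D3(BJ)/def2-SVP in the gas phase.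

How much does the number move against the geometry's own level? Taking the levels in the same order, going from B3LYP-D3(BJ)/def2-SVP to B3LYP/def2-SVP//B3LYP-D3(BJ)/def2-SVP, in electronic energy in the gas phase, raises the barrier, counted from the separated molecules, by 4.8 kcal/mol. For the second of them, going from B3LYP-D3(BJ)/def2-SVP to M06-2X/def2-TZVP//B3LYP-D3(BJ)/def2-SVP, in electronic energy in the gas phase, raises the barrier, counted from the separated molecules, by 1.6 kcal/mol. For the third, going from B3LYP-D3(BJ)/def2-SVP to ωB97M-V/def2-TZVP//B3LYP-D3(BJ)/def2-SVP, in electronic energy in the gas phase, moves the barrier, counted from the separated molecules, by 0.7 kcal/mol, which counts as about the same.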